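`C/[C:7](=[S+]/[C-:1](c1ccoc1)c1ccoc1)[CH3:6]`

Two bonds are at stake in this step, H6-C1 and H6-C6, and you can read them off this reaction: `C/[C:7](=[S+]/[C-:1](c1ccoc1)c1ccoc1)[CH3:6]>>C[C:7](S[CH:1](c1ccoc1)c1ccoc1)=[CH2:6]`. Which one forms, and which one breaks? H6-C1 forms and H6-C6 breaks. What does the left side look like? The sulfur carries a formal positive charge and is double-bonded to C7, and C1, on its other side, carries a formal negative charge and two furan rings. C7 holds two carbons, a methyl group and C6, and H6 is one of the three hydrogens on C6. On the right, the former H6 stands on C1, the sulfur has two single bonds, and C6-C7 rises to a double bond. The step drawn here, read from left to right, is a 1,4-shift of a hydrogen in a thiocarbonyl ylide, from an alkyl group on one ylide carbon to the other ylide carbon, giving a vinyl sulfide.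

What does the passage of H6 from C6 to C1 cost? And how far does that number differ from one level to the next? The level is B3LYP-D3(BJ)/def2-SVP in the gas phase and the energies are given in electronic energy, unless something else is named; a barrier is counted from the reactant at its lowest located minimum. The saddle point and the minima on both sides were optimised at B3LYP-D3(BJ)/def2-SVP, and every other level you meet here is a single point on those geometries.

Start with the level that made the geometries: the step comes out with a barrier in electronic energy above the reactant at its lowest located minimum at B3LYP-D3(BJ)/def2-SVP in the gas phase that comes to 18.7 kcal/mol. Take away the dispersion term, and on the same geometries you have a barrier in electronic energy above the reactant at its lowest located minimum at B3LYP/def2-SVP//B3LYP-D3(BJ)/def2-SVP in the gas phase that comes to 19.2 kcal/mol. Put the dispersion term back and change the basis set, and the result is a barrier in electronic energy above the reactant at its lowest located minimum at B3LYP-D3(BJ)/6-31G(d)//B3LYP-D3(BJ)/def2-SVP in the gas phase that comes to 19.2 kcal/mol. Now bring in another functional and another basis set, and you get a barrier in electronic energy above the reactant at its lowest located minimum at M06-2X/6-311+G(d,p)//B3LYP-D3(BJ)/def2-SVP in the gas phase that comes to 17.2 kcal/mol. Then comes a further functional on the basis set you began with, and here the step shows a barrier in electronic energy above the reactant at its lowest located minimum at ωB97X-D/def2-SVP//B3LYP-D3(BJ)/def2-SVP in the gas phase that comes to 17.1 kcal/mol.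

What about the two ends of the path, the ylide and the vinyl sulfide? The step has a reaction energy of -24.6 kcal/mol in electronic energy between the separate, relaxed molecules of the two sides at B3LYP-D3(BJ)/def2-SVP in the gas phase. Take away the dispersion term, and you have a reaction energy of -25.2 kcal/mol in electronic energy between the separate, relaxed molecules of the two sides at B3LYP/def2-SVP//B3LYP-D3(BJ)/def2-SVP in the gas phase. With the dispersion term back and the other basis set, you have a reaction energy of -25.8 kcal/mol in electronic energy between the separate, relaxed molecules of the two sides at B3LYP-D3(BJ)/6-31G(d)//B3LYP-D3(BJ)/def2-SVP in the gas phase. On those geometries, the two remaining levels give a reaction energy of -33.3 kcal/mol in electronic energy between the separate, relaxed molecules of the two sides at M06-2X/6-311+G(d,p)//B3LYP-D3(BJ)/def2-SVP in the gas phase and a reaction energy of -30.6 kcal/mol in electronic energy between the separate, relaxed molecules of the two sides at ωB97X-D/def2-SVP//B3LYP-D3(BJ)/def2-SVP in the gas phase.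

Back to the barrier: how far does each of these levels stand from the level of the geometries, and in which direction? Take them in the same sequence. Dispersion comes up again: at B3LYP-D3(BJ)/def2-SVP, in electronic energy, the D3(BJ) dispersion term moves the barrier, counted from the reactant at its lowest located minimum, by 0.5 kcal/mol, which counts as about the same. The change of basis set is next: set against B3LYP-D3(BJ)/def2-SVP, B3LYP-D3(BJ)/6-31G(d)//B3LYP-D3(BJ)/def2-SVP moves the barrier, counted from the reactant at its lowest located minimum, by 0.5 kcal/mol, which counts as about the same, both in electronic energy in the gas phase. For the next level, set against B3LYP-D3(BJ)/def2-SVP, M06-2X/6-311+G(d,p)//B3LYP-D3(BJ)/def2-SVP lowers the barrier, counted from the reactant at its lowest located minimum, by 1.5 kcal/mol, both in electronic energy in the gas phase. And for the last one, set against B3LYP-D3(BJ)/def2-SVP, ωB97X-D/def2-SVP//B3LYP-D3(BJ)/def2-SVP lowers the barrier, counted from the reactant at its lowest located minimum, by 1.6 kcal/mol, both in electronic energy in the gas phase.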